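`[Au+:3]<-1(<-[C:5](#[C:1]1c1ccc(cc1[NH2:4])C1=CC(C)(Oc2c1ccc(c2)O)C)C)<-[C:2]1N(CCN1c1c(C)cc(cc1C)C)c1c(C)cc(C)cc1C`

A carbene carbon, C2, and the alkyne C1-C5, held side-on, sit next to Au3 in this step: `[Au+:3]<-1(<-[C:5](#[C:1]1c1ccc(cc1[NH2:4])C1=CC(C)(Oc2c1ccc(c2)O)C)C)<-[C:2]1N(CCN1c1c(C)cc(cc1C)C)c1c(C)cc(C)cc1C>>[Au:3](<-[C:2]1N(CCN1c1c(cc(cc1C)C)C)c1c(C)cc(C)cc1C)[C:1]1c2c(cc(C3c4ccc(cc4OC(C)(C=3)C)O)cc2)[NH2+:4][C:5]=1C`. In the starting complex Au3 bears a dimesityl imidazolidinylidene carbene. The alkyne carbon C1 carries a benzene ring with the amine N4 on the neighbouring ring carbon, and C5 carries a methyl group. The step is the attack of an ortho heteroatom on an aryl alkyne bound to gold. The same benzene ring also carries a dimethylchromene unit with a hydroxyl group. In the drawing C5-N4 forms, and Au3-C5 breaks, and the product holds a five-membered ring of N4, C5, C1 and two benzene carbons, with Au3 on C1. The geometries and energies were produced by the neural network potential OrbMol v2. The complex is a cation with one charge, taken without a counterion.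

The forecaster had the structures, the type of step, the method and a remark on the start, but no number. The forecaster took the carbene for a strong donor whose saturated ring made the gold fragment a soft, moderately electrophilic cation, tempering activation of the alkyne, and it placed the mesityl wings far from the reacting edge, where they shielded the metal without penalty at the transition state. It reasoned that N4 could reach C5 only if gold slipped toward C1, with Au3-C5 opening to a nonbonding distance as Au3-C1 tightened into a vinyl sigma bond. It judged that the methyl on C5 helped by stabilising positive charge there, yet that the aryl ring favoured charge on C1, and that the slippage carried some cost. The aniline nitrogen counted as a weak nucleophile, only partly aided by the remote oxygen-bearing chromene, and the closure looked awkward, with the linear alkyne forced to bend, which led the forecaster to a moderate barrier. The product lost aniline conjugation and localised its charge on an ammonium centre, but it gained a carbon-nitrogen sigma bond, a strong gold-vinyl bond and a five-membered ring, and the electron-rich vinyl gold steadied the neighbouring cation, all of which pointed to modest exothermicity. The saddle point was placed roughly central to slightly early.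

The calculation follows the alkyne from its side-on hold to a vinyl bond on C1. At the top C5-N4 is 2.31 Å, at the finish 1.52 Å, and Au3-C5 goes from 2.25 Å at the outset to 2.78 Å at the top and to 3.10 Å at the finish. Au3-C1 is 2.26 Å at the outset, 2.08 Å at the top and 2.04 Å at the finish, while Au3-C2 is 2.03 Å at the outset, 2.03 Å at the top and 2.04 Å at the finish. At the outset C1-C5 is 1.23 Å, at the top 1.26 Å, at the finish 1.33 Å. At the top the angle Au3-C1-C5 comes to 110°; it is 74° at the outset and 132° at the finish. The angle C2-Au3-C1 is 170° at the top and 172° at the finish. OrbMol v2 was fitted to ωB97M-V/def2-TZVPD; a small network taught at this level on similar steps corrected its electronic energies. Zero-point energy is left out of the electronic energies. The zero is the starting minimum, in gas-phase electronic energy. The path crosses a 15.7 kcal/mol barrier. The path was followed from one initial conformer. Counted from the start, the final form is 3.8 kcal/mol lower, and the final form faces an activation barrier of 19.5 kcal/mol for the way back. Only this step of the cycle was computed.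

The guess for the barrier, 13.0 kcal/mol, came out 2.7 kcal/mol too low, and on end minus start the forecaster said -8.0 kcal/mol, which is 4.2 kcal/mol too low. The forecast of 2.00 Å for C5-N4 at the saddle point proved 0.31 Å too short, and the guess for Au3-C5 at the saddle point, 2.70 Å, ended up 0.08 Å too short.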